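What happens to the bonds in `COc1cccc(/[N:7]=[CH:2]/[CH:6]=[CH:3]\[O:4][C:1](C)=O)c1>>COc1cccc([N:7](/[CH:2]=[CH:6]\[CH:3]=[O:4])[C:1](C)=O)c1`, and how high is the barrier of this step?

N7-C1 has to form and O4-C1 has to break. These are the two bonds that are made and broken, and both end at C1, the carbonyl carbon of the acetyl group. So the acetyl group passes from O4 to N7, and C1 keeps its methyl group and its own carbonyl oxygen.

The other four bonds that change lie on the chain that links N7 to O4. In the reactant, N7 carries the meta-methoxyphenyl ring and is doubly bonded to C2, C2 is singly bonded to C6, C6 is doubly bonded to C3, and C3 is singly bonded to O4, which carries the acetyl group. In the product, N7 has three single bonds, to the aryl ring, to C2 and to C1, and O4 is the oxygen of an aldehyde at C3. N7-C2 drops to a single bond and C2-C6 rises to a double bond. C6-C3 drops to a single bond and C3-O4 rises to a double bond. The reactant is at once an imine and an enol ester; the product is an amide at N7 and an aldehyde at C3, joined by the C2-C6 double bond.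

As drawn, C2 and O4 are cis across the C6-C3 double bond, and in the product N7 and C3 are cis across the C2-C6 double bond. No bond of the aryl ring or of the methoxy group changes. What remains is the height of the saddle point between these two structures.

No structure was relaxed in a solvent: each number there rests on single points at the gas-phase geometries and is set against the gas phase; energies are electronic, at B3LYP-D3(BJ)/def2-SVP, the barrier counted from the minimum at the reactant end of the path; 0.5 kcal/mol or less counts as about the same. For this passage of C1 from O4 to N7, the calculation finds a barrier of 8.3 kcal/mol in the gas phase. For acetonitrile, the conductor-like model lowers the barrier by 0.6 kcal/mol; SMD lowers it by 0.4 kcal/mol: the second counts as about the same as in the gas phase. For toluene, the conductor-like model lowers the barrier by 0.3 kcal/mol; SMD lowers it by 0.3 kcal/mol: both count as about the same as in the gas phase. In the conductor-like model the barrier comes out about the same in acetonitrile and in toluene: 0.3 kcal/mol apart. By charge is meant the IAO charge. The labelled atoms as drawn are the nitrogen N7, the chain carbons C2, C6 and C3, the chain oxygen O4 and the acetyl carbon C1: N7-C1 forms, O4-C1 breaks, N7-C2 and C6-C3 drop to single bonds, and C2-C6 and C3-O4 rise to double bonds. At the transition state the labelled atoms bear about as much charge, signs aside, as at the reactant end of the path. Take 100 steps computed alike whose labelled atoms bear about as much charge, signs aside, at the transition state: acetonitrile in the conductor-like model lowers the barrier in 46 of them, leaves it about the same in 36 and raises it in 18; this step is among the 46 with the lower barrier; in SMD acetonitrile leaves this step's barrier about the same.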